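I have one drawing in front of me: `C(C)Cn1c2[nH]c(nc2c(n(c1=O)CCC)=O)[C@]12CC[C@](CC1)(CC2)C[C@:2]([NH2+:5]CCC)(OCC(F)(F)F)[O-:4].c1c[c:6]([nH:8]cc1)=[O:1]>>c1([C@]23CC[C@@](C[C@@:2](OCC(F)(F)F)([NH:5]CCC)[OH:4])(CC3)CC2)nc2c(=O)n(c(n(CCC)c2[nH]1)=O)CCC.c1cc[n:8][c:6](c1)[OH:1]`.

The forecaster pictured the pyridone as a shuttle with two hands. I read the drawing atom by atom before I go on. On the left, C2 bears O4, N5, the oxygen of the trifluoroethoxy group and a methylene group. N5 carries the positive charge and H5. O4 carries the negative charge. The pyridone holds H8 on N8, and C6 joins N8 to the carbonyl oxygen O1. On the right, the former H8 sits on O4 and the former H5 sits on O1. Two bonds form: O4-H8 and H5-O1. Two bonds break: N5-H5 and N8-H8. I commit to that reading.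

In kind, the step is a proton relay through 2-pyridone that turns a zwitterionic tetrahedral adduct into the neutral one.

Now the reasoning from the structures alone. The forecaster judged the charge-separated adduct to be very poorly stabilised. It reasoned that neutralising the adduct should be strongly downhill. It inferred an early transition state with a low barrier. It assumed that the main cost would be a small reorganisation of the contacts between the two molecules. The forecaster thought the trifluoroethoxy group would weaken the alkoxide somewhat. It judged O4 to remain the strongest base present. It argued that N5 would be a strong acid. It judged O1 to be a good acceptor. The forecaster expected O4 to pull H8 first. It reasoned that O1 would then become basic enough to take H5. The forecaster expected N8-H8 to be clearly stretched at the saddle point. It expected N5-H5 to be lengthened only modestly, since the proton on N5 should move later.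

I leave the reasoning there and turn to the calculation.

Both energies and geometries were obtained with OrbMol v2 (a neural network potential). Gas-phase free energy (298 K and 1 atm, low modes after Grimme) is meant, measured from the starting minimum, unless noted; at the start of the path the molecules lie together as one complex.

What separates the two sides? The computation yields a -4.0 kcal/mol reaction energy from start to end of the path, with the products still together as one complex. How high is the climb between them? Here this step has a 2.2 kcal/mol barrier. The blind forecast of 3.0 kcal/mol for the barrier turned out 0.8 kcal/mol too high. The path was followed from one initial conformer.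

Next I want the two new bonds. O4-H8 shows an O4-H8 distance of 1.15 Å at the saddle and an O4-H8 distance of 0.99 Å at the path's end. H5-O1 shows H5-O1 of length 1.46 Å in the transition state and an H5-O1 distance of 0.99 Å at the path's end. I set the two side by side at the transition state: O4-H8 at the saddle point, 1.15 Å, is shorter than H5-O1, 1.46 Å.

Lengths alone leave me short of a picture of the bonding, so I need one more measure. Wiberg bond orders are those of GFN2-xTB. The two bonds that form show an O4-H8 bond order of 0.50 in the transition structure and an H5-O1 bond order of 0.21. The two bonds that break show an N5-H5 bond order of 0.67 and an N8-H8 bond order of 0.37. Around C2 I read a C2-O4 bond order of 1.12 and a C2-N5 bond order of 0.82. In the pyridone ring I read an O1-C6 bond order of 1.37.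

Two lengths remain, and they are the ones I care about most here. I take the bond on N5 now. N5-H5 shows N5-H5 of length 1.04 Å in the path's first minimum and an N5-H5 distance of 1.11 Å in the transition structure. The forecast of 1.13 Å for N5-H5 proved 0.02 Å too long.

Then the bond on N8. N8-H8 shows N8-H8 at 1.05 Å at the path's reactant end and an N8-H8 distance of 1.34 Å in the transition state. On this length, the forecast of 1.30 Å for N8-H8 was 0.04 Å too short. The potential was built to copy ωB97M-V/def2-TZVPD. The energy of the saddle point was lowered by three tenths of a kcal/mol, to agree with DFT on steps of this kind.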